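In `C/[N:7]=[CH:1]/[C:8](C(F)(F)F)=[CH:2]\[O:4][SiH:3](C)C`, Si3 carries two methyl groups and a hydrogen and is bound to O4. O4 sits on C2, which is double-bonded to C8; C8 bears the trifluoromethyl group and is joined to C1, and C1 is double-bonded to N7, which carries a methyl group. In `C[N:7](/[CH:1]=[C:8](/C(F)(F)F)[CH:2]=[O:4])[SiH:3](C)C`, Si3 is bound to N7, and O4 is the aldehyde oxygen on C2. The N7-Si3 bond forms and the O4-Si3 bond breaks; C1-C8 and C2-O4 each rise to a double bond, while N7-C1 and C8-C2 each drop to a single bond. The step drawn here, read from left to right, is a 1,5-shift of a silyl group from oxygen to nitrogen.

The forecaster pictured silicon as pentacoordinate at the saddle point, bound to O4 and N7. It reasoned that hypervalent silicon would handle this exchange readily. The methyl group on N7 should keep the nitrogen lone pair reasonably nucleophilic, and the trifluoromethyl group on C8 should make O4 a better leaving partner. The forecaster concluded that a moderate barrier would result. For the energy of the step, the forecaster reasoned that the silicon-oxygen bond lost would be stronger than the silicon-nitrogen bond gained. Conjugation of the nitrogen lone pair through C1 and C8 into the carbonyl at C2 should offset much of that penalty, and the new carbon-oxygen double bond should help as well. The forecaster concluded that the oxygen-silyl isomer would remain the lower one, and that the step would be modestly uphill.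

What follows is electronic energy at ωB97M-V/def2-TZVP on geometries from B3LYP-D3(BJ)/def2-SVP in the gas phase wherever nothing else is named, with each barrier counted from the reactant at its lowest located minimum. The saddle point of the silyl transfer has a barrier in electronic energy above the reactant at its lowest located minimum at ωB97M-V/def2-TZVP//B3LYP-D3(BJ)/def2-SVP in the gas phase that comes to 3.8 kcal/mol. For the height of the climb, the blind forecast of 22.0 kcal/mol for the barrier in electronic energy above the reactant at its lowest located minimum at ωB97M-V/def2-TZVP//B3LYP-D3(BJ)/def2-SVP in the gas phase was 18.2 kcal/mol too high. The same saddle point can be read at other levels: on the geometries optimised at B3LYP-D3(BJ)/def2-SVP, the saddle point's and those of the minima on both sides, the barrier in electronic energy above the reactant at its lowest located minimum in the gas phase comes to 3.8 kcal/mol at B3LYP-D3(BJ)/def2-SVP, 4.6 kcal/mol at B3LYP-D3(BJ)/def2-TZVP, 3.3 kcal/mol at M06-2X/6-31G(d) and 3.8 kcal/mol at ωB97M-V/def2-TZVP. Going from B3LYP-D3(BJ)/def2-SVP to B3LYP-D3(BJ)/def2-TZVP//B3LYP-D3(BJ)/def2-SVP, in electronic energy in the gas phase, moves the barrier, counted from the reactant at its lowest located minimum, by 0.8 kcal/mol, which counts as about the same. Likewise, going from B3LYP-D3(BJ)/def2-SVP to M06-2X/6-31G(d)//B3LYP-D3(BJ)/def2-SVP, in electronic energy in the gas phase, moves the barrier, counted from the reactant at its lowest located minimum, by 0.5 kcal/mol, which counts as about the same.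

The step leads to the aldehyde. It comes out with a -0.1 kcal/mol reaction energy in electronic energy between the minima at the two ends of the path at ωB97M-V/def2-TZVP//B3LYP-D3(BJ)/def2-SVP in the gas phase. The calculation also gives a -1.1 kcal/mol reaction energy in electronic energy between the minima at the two ends of the path at B3LYP-D3(BJ)/def2-SVP in the gas phase. The same step carries a -0.1 kcal/mol reaction energy in electronic energy between the separate, relaxed molecules of the two sides at ωB97M-V/def2-TZVP//B3LYP-D3(BJ)/def2-SVP in the gas phase. The blind forecast of 4.0 kcal/mol for the reaction energy in electronic energy between the separate, relaxed molecules of the two sides at ωB97M-V/def2-TZVP//B3LYP-D3(BJ)/def2-SVP in the gas phase was 4.1 kcal/mol too high.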